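`C/[N:8]=[N+:5](\C)[N-:2]C(=O)C(F)(F)F.C[CH:7]=[CH2:9]>>C[N:8]1[N:5](C)[N:2](C(=O)C(F)(F)F)[C@@H:7](C)[CH2:9]1`

`C/[N:8]=[N+:5](\C)[N-:2]C(=O)C(F)(F)F.N#CC[CH:7]=[CH2:9]>>C[N:8]1[N:5](C)[N:2](C(=O)C(F)(F)F)[C@H:7](CC#N)[CH2:9]1`

One class holds both reactions shown: taken from left to right as drawn, either one is a 1,3-dipolar cycloaddition of an azimine to an alkene.

Both reactions start from the same azimine, a chain of three nitrogen atoms: N8 carries a methyl group and is doubly bonded to N5, N5 carries a second methyl group and the formal positive charge, and N2 carries the formal negative charge and a trifluoroacetyl group. The second molecule on the left-hand side of each reaction is an alkene, in which the terminal methylene carbon C9 is doubly bonded to C7. The right-hand side of each reaction is one neutral molecule with a five-membered ring. This ring runs through N8, N5, N2, C7 and C9. Two bonds are new on that side: N8-C9 and N2-C7. N8-N5 drops to a single bond, and C9-C7 drops to a single bond. The formal charges are gone. The one group that is changed stands on C7: a methyl group in the methyl member, a cyanomethyl group in the cyanomethyl member. C7 is an atom whose bonds change. On the left-hand side the group is attached to C7 as an alkene carbon; on the right-hand side it is attached to C7 as a ring carbon bonded to N2 and C9. In the cyanomethyl member, a methylene carbon joins the group to C7, and the cyano group on that methylene carbon stands one atom away from C7.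

Lower means more negative or less positive, and a lower member is named only where the two differ by more than 1.0 kcal/mol; both reaction energies are defined alike: the difference between the separate, relaxed molecules of the two sides, with the left-hand side subtracted; the reaction energies compared are electronic ones, for the gas phase; structures are not part of the comparison: reactants and products are those optimised at B3LYP-D3(BJ)/def2-SVP for both levels.

At B3LYP-D3(BJ)/def2-SVP, -49.9 kcal/mol is computed as the reaction energy of the methyl member, -47.3 kcal/mol as that of the cyanomethyl member; the two differ by 2.6 kcal/mol, with the methyl member the lower.

Taken at ωB97M-V/def2-TZVP, the reaction energy is -50.6 kcal/mol in the methyl member's case and -47.1 kcal/mol in the cyanomethyl member's; the two differ by 3.5 kcal/mol, with the methyl member the lower.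

Run the cyanomethyl member's reaction forwards and the methyl member's backwards, on paper: the energy of that exchange is the cyanomethyl member's reaction energy less the methyl member's.

The step from B3LYP-D3(BJ)/def2-SVP to ωB97M-V/def2-TZVP changes the reaction energy of the methyl member by -0.7 kcal/mol and that of the cyanomethyl member by +0.2 kcal/mol; the difference between the two changes by 0.9 kcal/mol, from +2.6 kcal/mol to +3.5 kcal/mol.

The count for this class covers 289 pairs built from 214 reactions: this change of level shifts a reaction energy by 1.4 kcal/mol and the difference within a pair by 0.8 kcal/mol, median sizes; in eight pairs out of ten the difference changes by at most 1.4 kcal/mol; a lower member can be named at B3LYP-D3(BJ)/def2-SVP in 224 pairs: at ωB97M-V/def2-TZVP the same member is lower in 203, the other in none, and the call is too close in 21; this pair was itself counted.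

In the case of one more pair from this class, the difference at B3LYP-D3(BJ)/def2-SVP is kept as the estimate at ωB97M-V/def2-TZVP, with 1.4 kcal/mol either way covering eight cases out of ten; the ranking is kept in 203 of 224 ranked pairs; for a single reaction energy the median shift is 1.4 kcal/mol, above the difference's 0.8 kcal/mol yet under two times that; the 1.4 kcal/mol reflects how the differences scatter, not how accurate either level is.

For this pair the rule is off by 0.9 kcal/mol, a miss within the 1.4 kcal/mol that covers eight pairs in ten; and the methyl member keeps the lower reaction energy from B3LYP-D3(BJ)/def2-SVP to ωB97M-V/def2-TZVP.

How often such an estimate holds was counted on some computed cases of the class; for further cases it may hold less often.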